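In `Fc1ccc(/[CH:1]=[CH:8]/[CH2:3][N:6]=[N+:7]=[N-:2])cc1>>Fc1ccc([C@H:1]([N:2]=[N+:7]=[N-:6])[CH:8]=[CH2:3])cc1` the bond N2-C1 has to be made and the bond N6-C3 broken: what does each reacting atom bear on either side of the step, and how high is the barrier?

As drawn, from left to right, this step is a [3,3]-sigmatropic shift of an allylic azide (Winstein rearrangement).

The reactant is an azide on a three-carbon chain. C3 is a methylene carbon bonded to N6, the inner end of the azide chain N6, N7, N2; N7 carries the formal positive charge and the terminal N2 the formal negative charge. C3 is joined by a single bond to C8, and C8 by a double bond, drawn E, to C1. C8 and C1 each bear one hydrogen, and C1 also bears the para-fluorophenyl group.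

In the product N2 is the nitrogen bonded to carbon, and N6 is the terminal nitrogen with the formal negative charge. C3-C8 rises to a double bond, and C8-C1 drops to a single bond. C3 is now a terminal methylene carbon. C1 bears the azide, the aryl group, a hydrogen and the vinyl group, and it is a stereocentre, drawn with one configuration.

In this class one molecule passes through the saddle point; its barriers here are measured from the reactant at its lowest located minimum, at B3LYP-D3(BJ)/def2-SVP, gas phase, on that level's own geometries and harmonic frequencies. To the electronic barrier is added the change in zero-point energy, the energy that a molecule's vibrations keep even at absolute zero. For this step the calculation gives 25.1 kcal/mol in electronic energy and 23.7 kcal/mol with zero-point energy: its correction is -1.4 kcal/mol. Four in five of 71 counted steps of the class show a correction from -1.6 kcal/mol to -1.1 kcal/mol, median -1.4 kcal/mol; this step's correction lies inside that range. With 1.4 kcal/mol taken off, the electronic barrier met the barrier with zero-point energy within 0.3 kcal/mol in at least four of five counted steps; the same serves for a further step of the class. Applied here the rule yields 23.7 kcal/mol, the calculation 23.7 kcal/mol; that leaves 0.0 kcal/mol, which is inside the margin.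

How often such an estimate holds was counted on some computed cases of the class; for further cases it may hold less often.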